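The bonds that have to be made in `COc1ccc(-[c:5]2[n:10][n:6][cH:8][n:1][n:7]2)cc1.CO[C:3]#[CH:11]>>COc1ccc([C@@:5]23[N:10]=[N:6][C@@H:8]([N:1]=[N:7]2)[CH:11]=[C:3]3OC)cc1` are C5-C3 and C8-C11; the bonds that have to give up order are C3-C11 and the four ring bonds C5-N7, C5-N10, N1-C8 and N6-C8. The step drawn here, read from left to right, is a Diels-Alder reaction of an azine with an alkyne. The azine `COc1ccc(-[c:5]2[n:10][n:6][cH:8][n:1][n:7]2)cc1` is a six-membered ring of four nitrogen atoms and two carbon atoms, running C5, N10, N6, C8, N1, N7 and back to C5, so the two ring carbons stand opposite each other and each lies between two nitrogen atoms. C5 carries a phenyl ring with a methoxy group para to the bond between the two rings, and C8 carries a hydrogen atom. The alkyne `[CH:11]#[C:3]OC` is terminal: C3 bears a methoxy group through its oxygen atom and C11 bears a hydrogen atom. The methoxy-bearing end of the alkyne is joined to the aryl-bearing carbon C5, and the hydrogen-bearing end to the hydrogen-bearing carbon C8. C3-C11 passes from a triple bond to a double bond, the four ring bonds drop to single bonds, and N7-N1 and N10-N6 rise to double bonds. The product `COc1ccc([C@:5]23[N:10]=[N:6][C@H:8]([CH:11]=[C:3]2OC)[N:1]=[N:7]3)cc1` is bicyclic: C5 and C8 are now bridgeheads with four single bonds each, linked by three two-atom bridges, namely N10-N6, N7-N1 and C3-C11. On geometries from B3LYP-D3(BJ)/def2-SVP throughout: electronic energies in the gas phase, with barriers from the separated molecules. At B3LYP/def2-SVP this step's barrier is 22.1 kcal/mol, at B3LYP-D3(BJ)/def2-SVP 11.6 kcal/mol: a move by -10.5 kcal/mol. Computed alike, 182 steps of its class show a median move of -9.1 kcal/mol; eight of ten of those steps lie between -10.9 kcal/mol and -7.2 kcal/mol: this step lies inside that span. For a next step of this class computed alike, add the class's median to its barrier at B3LYP/def2-SVP and allow 1.9 kcal/mol either way for the barrier at B3LYP-D3(BJ)/def2-SVP: for eight of ten or more of the counted steps the allowance was enough. This step's own two misses: 10.5 kcal/mol with nothing added, 1.4 kcal/mol with the median added (13.0 kcal/mol against 11.6 kcal/mol); the second is within the allowance. This step belongs to the 182 steps counted.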